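`CO[C:8](C(=[OH+])[C:4](C)=[CH2:1])=[CH2:5]`

A methyl group sits on C4 and a methoxy group on C8, and between these two carbons stands a carbonyl carbon protonated at its oxygen, in the reaction as drawn: `CO[C:8](C(=[OH+])[C:4](C)=[CH2:1])=[CH2:5]>>CO[C:8]1=C(O)[C+:4](C)[CH2:1][CH2:5]1`. As drawn, from left to right, this step is a Nazarov cyclisation.

The reactant is a cation: a ketone protonated at oxygen, with the positive charge drawn on that oxygen, which carries one hydrogen. The carbonyl carbon has two carbon neighbours, C4 and C8, and each of them is an alkene carbon. C4 is double-bonded to the methylene end C1, and C8 is double-bonded to the methylene end C5. The two alkenes and the carbonyl carbon form an open chain of five carbons, running from C1 through C4, the carbonyl carbon and C8 to C5. The methyl and methoxy groups stand on the inner alkene carbons, each directly beside the carbonyl carbon, and the two chain ends carry hydrogens alone.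

In the step, C1-C5 forms between the two methylene ends. C1-C4 drops to a single bond, and C8-C5 drops to a single bond. The product, also a cation, contains a new five-membered carbocycle. Its oxygen is now a neutral hydroxyl group on a ring carbon, and that carbon has a new double bond to C8, which retains the methoxy group. The positive charge is drawn on C4, which bears the methyl group.

Counted from the reactant at its lowest located minimum: electronic energies, gas phase, geometries from B3LYP-D3(BJ)/def2-SVP throughout. 13.5 kcal/mol at B3LYP/def2-SVP, 12.9 kcal/mol at B3LYP-D3(BJ)/def2-SVP: this step's barrier moves by -0.6 kcal/mol between the two. Over 73 steps of the class, computed alike, that change has a median of -1.5 kcal/mol; its middle eight tenths run from -2.3 kcal/mol to -0.6 kcal/mol: this step lies at the upper edge of that span. For a next step of this class computed alike: add the class's median to the barrier at B3LYP/def2-SVP and allow for 0.9 kcal/mol: in eight of ten or more of these steps the sum lay that near the barrier at B3LYP-D3(BJ)/def2-SVP. This step's own sum, 12.0 kcal/mol, misses its barrier at B3LYP-D3(BJ)/def2-SVP by 0.9 kcal/mol: within the allowance; taken as it is, the barrier at B3LYP/def2-SVP misses that at B3LYP-D3(BJ)/def2-SVP by 0.6 kcal/mol; this step is itself among the 73 steps counted.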